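In `[CH:4]#[N+:7][S-:8]` three atoms stand in a chain. C4 carries a single hydrogen and is triple-bonded to N7, which bears the formal positive charge. S8 sits on the other side of N7, bears the formal negative charge and is bonded to nothing else. N7 has no substituent of its own. In `CN(C)C(=O)[C:9]#[N:2]` the dimethylamide group sits on C9 through its carbonyl carbon, and C9 is triple-bonded to N2, a terminal nitrogen with no further neighbour. The step as drawn reads `[CH:4]#[N+:7][S-:8].CN(C)C(=O)[C:9]#[N:2]>>CN(C)C(=O)[c:9]1[s:8][n:7][cH:4][n:2]1`.

As drawn, from left to right, this step is a 1,3-dipolar cycloaddition of a nitrile sulfide to a nitrile.

Read across the arrow, two bonds form: C4-N2 and S8-C9. The two ends of the chain thus attach to the two atoms of the cyano group. The nitrogen-sulfur bond stays in place, the hydrogen stays on C4, and the dimethylamide group stays on C9. C4-N7 and N2-C9, triple as drawn on the left, are ring bonds in `CN(C)C(=O)c1ncns1`. That product holds a five-membered ring, and its drawing carries no formal charges.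

From here on, distances and energies are those of the calculation. Unless something else is named, an energy here is an electronic energy at B3LYP-D3(BJ)/def2-SVP in the gas phase, and a barrier is counted from the complex of the two partners. By bond order is meant the Wiberg bond order in the IAO basis, by charge the IAO charge. The atoms to watch are the two pairs, C4 with N2 and S8 with C9. How far apart do they stand at the opening of the stretch in which these bonds change? At 1% of the stretch of the path in which the bonds change the electronic energy at B3LYP-D3(BJ)/def2-SVP in the gas phase is 5.2 kcal/mol above the complex of the two partners, with C4-N2 at 2.42 Å (bond order 0.08), S8-C9 at 2.97 Å (0.07).

The same four atoms make up the reacting core at the saddle point. Where does the transition state lie? The transition state comes at 27% of the stretch of the path in which the bonds change. How far have the bond changes come there? Judged by how far the bond changes have come at the transition state, 21% on average (under 40% early, over 60% late), the transition state is early; the per cent of the stretch says where it lies on the way, which is another measure.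

Its height comes next. How high does the transition state stand above the complex of the two partners? The climb comes out as a barrier in electronic energy above the complex of the two partners at B3LYP-D3(BJ)/def2-SVP in the gas phase that comes to 9.9 kcal/mol. Right beside it the calculation has a barrier in electronic energy above the complex of the two partners at ωB97M-V/def2-TZVP//B3LYP-D3(BJ)/def2-SVP in the gas phase that comes to 12.7 kcal/mol. Along the path the bonds change in one stage.

The atoms to look at now are again C4, N2, S8 and C9. Where do C4-N2 and S8-C9 stand on the far side of the transition state? At 49% of the stretch of the path in which the bonds change the electronic energy at B3LYP-D3(BJ)/def2-SVP in the gas phase is 0.2 kcal/mol above the complex of the two partners, with C4-N2 at 1.65 Å (bond order 0.77), S8-C9 at 2.55 Å (0.46). At 49% of that stretch the path is not yet at its end: the energy there lies 50.5 kcal/mol above the minimum at the product end of the path. Across the whole path, the calculation finds a reaction energy of -50.3 kcal/mol in electronic energy between the minima at the two ends of the path at B3LYP-D3(BJ)/def2-SVP in the gas phase.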